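In `O[C:3](O)=[O:7].N[CH:6]=[CH2:1]>>N[CH:6]1[C:3](O)(O)[O:7][CH2:1]1`, two hydroxyl groups sit on C3, the carbonyl carbon of carbonic acid, and an amino group sits on C6 of vinylamine, the alkene carbon next to the methylene end C1. The class of this step gathers steps that start from two molecules, drawn from a public data set and recomputed alike, in each of which, as here, a carbon-carbon bond forms, a carbon-oxygen bond forms, a carbon-carbon double bond becomes a single bond and a carbon-oxygen double bond becomes a single bond. The sorting looks at the changing bonds and at which of them share an atom, at nothing beyond in the molecules; the members hold up to 10 non-hydrogen atoms. Carbonic acid, `[O:7]=[C:3](O)O`, brings its double bond C3-O7 to the step, and vinylamine, `[CH2:1]=[CH:6]N`, brings its double bond C6-C1. C6 carries one hydrogen beside its amino group, C1 carries two hydrogens, and C3 carries none. The labels pair the ends of these two double bonds. The new C3-C6 bond joins the carbonyl carbon to the carbon with the amino group. The new O7-C1 bond joins the carbonyl oxygen to the methylene end. C6-C1 drops to a single bond, and C3-O7 drops to a single bond. What is new in the product, `N[CH:6]1[CH2:1][O:7][C:3]1(O)O`, is a four-membered ring with one oxygen, an oxetane. C3 is now a ring carbon holding both hydroxyl groups, C6 a ring carbon holding the amino group and one hydrogen, C1 a ring methylene and O7 the ring oxygen. On geometries from B3LYP-D3(BJ)/def2-SVP throughout: electronic energies in the gas phase, with barriers from the separated molecules. 70.0 kcal/mol at M06-2X/def2-TZVP, 68.5 kcal/mol at ωB97M-V/def2-TZVP: this step's barrier moves by -1.5 kcal/mol between the two. For that change the class's median is -1.5 kcal/mol over 193 steps computed alike; eight of ten lie between -2.3 kcal/mol and -0.9 kcal/mol; this step lies inside that span. What carries over to a next step computed alike is the barrier at M06-2X/def2-TZVP plus the class's median, with an allowance of 0.8 kcal/mol, as an estimate of the barrier at ωB97M-V/def2-TZVP: the sum lay that near in eight of ten or more of the steps counted. If nothing is added, this step's barrier at M06-2X/def2-TZVP is 1.5 kcal/mol off the one at ωB97M-V/def2-TZVP; adding the median gives 68.5 kcal/mol and leaves 0.0 kcal/mol: within the allowance. This step belongs to the 193 steps counted.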